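In `C[N-:1][N+:4]#[C:2]C(F)(F)F.COC(=O)[CH:6]=[CH2:8]>>COC(=O)[C@H:6]1[N:1](C)[N:4]=[C:2](C(F)(F)F)[CH2:8]1` you have two bonds to make, C2-C8 and N1-C6. As drawn, from left to right, this step is a 1,3-dipolar cycloaddition of a nitrile imine to an alkene. What about breaking? Here the change is one of bond order: C8-C6 drops to a single bond, and C2-N4, drawn as a triple bond on the left, is a double bond in the product.

What are the two molecules? On the left you see `C[N-:1][N+:4]#[C:2]C(F)(F)F`, and the part of it that matters is a chain of three atoms, N1, N4 and C2. N1 carries a methyl group and the formal negative charge. N4 stands in the middle of the chain, bonded to N1 and C2, and carries the formal positive charge. C2 carries the trifluoromethyl group and has no hydrogen. The partner is `[CH2:8]=[CH:6]C(=O)OC`, methyl acrylate. Its double bond joins C6 and C8: C6 bears one hydrogen and the methyl ester group, and C8 is the methylene end.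

Which end meets which? As drawn, C2, the carbon end of the chain, takes the methylene end C8, and N1, the nitrogen end, takes C6, the carbon with the ester group. N4, in the middle, takes no new partner.

And what do you get? You get `COC(=O)[C@@H:6]1[CH2:8][C:2](C(F)(F)F)=[N:4][N:1]1C`, with a new five-membered ring of C6, N1, N4, C2 and C8, closed by the two new bonds. The formal charges on N1 and N4 are gone, and C6 is now a stereocentre, drawn as one hand.

Barriers from the complex of the two partners, in electronic energy, in the gas phase, on geometries optimised at B3LYP-D3(BJ)/def2-SVP. Counted from the separated molecules this step's barrier at M06-2X/def2-TZVP is 3.9 kcal/mol: the two first bind to a complex 4.7 kcal/mol below them, and it is from that complex that the climb to the saddle point starts; so the barriers here count from it. The barrier of this step: 8.6 kcal/mol at M06-2X/def2-TZVP; 7.3 kcal/mol at ωB97M-V/def2-TZVP; the move, -1.3 kcal/mol. Among the 285 steps of its class computed alike the median move is -1.0 kcal/mol; between -1.4 kcal/mol and -0.5 kcal/mol lie eight of ten: this step lies inside that span. A next step of this class computed alike: its barrier at M06-2X/def2-TZVP plus the class's median, give or take 0.5 kcal/mol, is what to expect at ωB97M-V/def2-TZVP: it held in eight of ten or more of these steps. On this step itself 8.6 kcal/mol with the median added gives 7.6 kcal/mol, 0.3 kcal/mol from the 7.3 kcal/mol at ωB97M-V/def2-TZVP: within that allowance; with nothing added the two barriers lie 1.3 kcal/mol apart; this step is itself among the 285 steps counted.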